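`CO[C:7](=[CH2:3])[O:4][CH2:5][C:9](c1ccoc1)=[CH2:6]`

The bond to be made joins C3 to C6, and the bond to be broken joins O4 to C5: C3-C6 forms and O4-C5 breaks in the same step. The reactant is `C=C(OC)OCC(=C)c1ccoc1`, with the reacting atoms labelled in `CO[C:7](=[CH2:3])[O:4][CH2:5][C:9](c1ccoc1)=[CH2:6]`. C7 carries a methoxy group, the oxygen O4 and a double bond to the methylene carbon C3. O4 links C7 to the methylene carbon C5, and C5 is bonded to C9. C9 is an alkene carbon with a double bond to the terminal methylene carbon C6, and it also bears a furan ring. That ring is attached through a carbon that is not bonded to the ring oxygen. The molecule thus holds one carbon-carbon double bond at each end of the six-atom chain C3, C7, O4, C5, C9, C6, outside the furan ring. The two atoms that meet, C3 and C6, are both unsubstituted methylene carbons. The six atoms of this chain form the ring of the transition state, and that ring is a boat. Around the ring, C7-O4 rises to a double bond, C3-C7 drops to a single bond, C5-C9 rises to a double bond and C9-C6 drops to a single bond. The product is `C=C(CCC(=O)OC)c1ccoc1`, labelled `CO[C:7]([CH2:3][CH2:6][C:9](c1ccoc1)=[CH2:5])=[O:4]`. Its chain runs from the carbonyl carbon C7 through the methylene carbons C3 and C6 to C9. C7 now bears the carbonyl oxygen O4 and keeps the methoxy group, so that end of the molecule is a methyl ester. C9 keeps the furan ring, attached through the same ring carbon, and carries C5 as a new terminal methylene. The product is an open chain with no ring beyond the furan, and C3 and C6 separate the ester group from the alkene carbon C9. For this reaction's class there is a card, counted over 33 reactions that we computed ourselves; as drawn, each is a Claisen-type [3,3]-sigmatropic rearrangement of an allyl vinyl or allyl aryl ether, sulfide or amine, and each has a path that joins its two ends; all of them are computed here along the path that passes through a boat-shaped saddle point, and start from a 2,5-disubstituted allyl vinyl ether. A barrier counts from the minimum at the reactant end of the path; all energies are electronic, at ωB97M-V/def2-TZVP//B3LYP-D3(BJ)/def2-SVP in the gas phase. The card's median barrier is 26.2 kcal/mol, and eight of ten of its barriers lie between 18.7 kcal/mol and 28.8 kcal/mol. Tried on its own members, each left out in turn, the median of the others misses the calculated barrier by 2.9 kcal/mol on the mean; 55% of these estimates lie within two kcal/mol. The card's estimate for this reaction, made without it, comes to 26.4 kcal/mol. Its calculated barrier is 26.2 kcal/mol. Among the card's barriers this one lies inside the span that holds eight of ten. The estimate is 0.2 kcal/mol too high; this miss is smaller than the card's mean error, 2.9 kcal/mol. At the saddle point, for C3-C6 eight of ten of the card's reactions have 2.25 Å to 2.55 Å, the card estimates 2.48 Å, and the calculation gives 2.49 Å; for O4-C5 eight of ten of the card's reactions have 1.69 Å to 1.90 Å, the card estimates 1.83 Å, and the calculation gives 1.84 Å. By how far its bonds have changed, this is an early transition state.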